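Take the structures of `c1(COc2c3[n:9]cc(-c4ccccc4)c(=O)n3ccc2)ccccc1.C[CH2:7][Br:1]>>[CH2:7](C)[n+:9]1cc(-c2ccccc2)c(n2cccc(OCc3ccccc3)c12)=O.[Br-:1]` as drawn. N9 is a ring nitrogen with two carbon neighbours. One of them bears a hydrogen, and next to it comes the ring carbon with the phenyl group, followed by the carbonyl carbon. The other is a fusion carbon, whose neighbour in the ring bears the benzyloxy group. C7 is a methylene carbon that carries a methyl group and Br1. What happens here is a halide displacement at carbon by a pyridine-type ring nitrogen. N9-C7 forms and C7-Br1 breaks; in the product N9 bears the ethyl group and a formal positive charge, and Br1 stands as a bromide anion.

How high is the barrier of this step, and what does a single figure for it refer to? Which kind of energy is meant, and from which zero is it counted? The numbers come with the setting: gas-phase electronic energy, with barriers measured from the isolated molecules, where nothing else is named. Behind both energies and geometries stands OrbMol v2 (a neural network potential). The saddle point of this step carries a barrier of 25.2 kcal/mol in electronic energy above the separate molecules. The path was followed from a single starting conformer.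

Now the kind of energy. In the treatment of low modes after Grimme, the entropy of each vibration lies between that of a harmonic oscillator and that of a free rotor, the softer the vibration the closer to the rotor, while zero-point energy and enthalpy stay harmonic. With this treatment the same saddle point carries a barrier of 39.2 kcal/mol in free energy (Grimme's treatment of low modes, 1 atm and 298 K) above the separate molecules. The barrier measured from the isolated molecules goes up by 14.0 kcal/mol as free energy takes the place of electronic energy.

From where is the barrier counted? Two partners offer two zeros, and the second count gives a barrier of 33.4 kcal/mol in electronic energy above the partners' complex. From the partners' complex the electronic barrier is 8.2 kcal/mol higher than from the separate molecules. The free-energy counterpart on this second count is a barrier of 34.0 kcal/mol in free energy above the two partners' complex. The potential was trained to match ωB97M-V in def2-TZVPD.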